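`C[Si](C)(C)/[C:5](=[CH:3]/[CH:1]=[CH2:8])[CH:9]=[CH2:6]>>C[Si](C)(C)[C:5]1=[CH:9][CH2:6][CH2:8][CH:1]=[CH:3]1`

`N#C/[C:5](=[CH:3]/[CH:1]=[CH2:8])[CH:9]=[CH2:6]>>N#C[C:5]1=[CH:9][CH2:6][CH2:8][CH:1]=[CH:3]1`

Each of the two reactions drawn here, read from left to right, is a 6 pi electrocyclic ring closure.

The trimethylsilyl member and the cyano member share one carbon chain and one change of bonding. In each, the reactant is an open-chain conjugated triene, six carbons long, running C8, C1, C3, C5, C9, C6, with double bonds drawn at C8-C1, C3-C5 and C9-C6. Its two ends are the methylene carbons C8 and C6. The new bond C8-C6 forms between them and closes the chain; no bond is drawn as breaking. In the same step, C8-C1, C3-C5 and C9-C6 each drop to a single bond, while C1-C3 and C5-C9 each rise to a double bond. The one group that differs stands on C5. In the trimethylsilyl member, a silicon atom carrying three methyl groups is bonded to C5; in the cyano member, the carbon of a carbon-nitrogen triple bond is. C5 is an interior atom of the chain and takes no part in the new bond: C9 separates it from C6, while C3 and C1 separate it from C8. Each product is a cyclohexadiene, a six-membered carbon ring with two double bonds. The varied group stays on C5, now a ring atom of the double bond C5-C9.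

Which barrier is the lower is said only for gaps over 1.0 kcal/mol; every barrier below is an electronic energy at B3LYP-D3(BJ)/def2-SVP; both media are asked on one set of geometries, optimised in the gas phase; a barrier means, for both members, the height above the reactant at its lowest located minimum.

In the gas phase the calculation gives 25.7 kcal/mol for the trimethylsilyl member and 28.0 kcal/mol for the cyano member: the two lie 2.3 kcal/mol apart, and the trimethylsilyl member has the lower barrier.

The trimethylsilyl member's barrier stands at 25.7 kcal/mol and the cyano member's at 27.6 kcal/mol in a conductor-like polarizable continuum model of acetonitrile; the trimethylsilyl member's is the lower by 1.9 kcal/mol.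

Going from the gas phase to the conductor-like model of acetonitrile, the barrier of the trimethylsilyl member moves by 0.0 kcal/mol, that of the cyano member by -0.4 kcal/mol; taken as the cyano member's barrier less the trimethylsilyl member's, the gap is +2.3 kcal/mol in the gas phase and +1.9 kcal/mol in the conductor-like model of acetonitrile, a move of 0.4 kcal/mol.

For the 108 pairs counted in this class, which 88 reactions make up, the same change of medium moves a barrier by 0.2 kcal/mol in the median and a pair's gap by 0.2 kcal/mol, sizes without sign; eight of ten gaps move by 0.5 kcal/mol or less; among the 74 pairs with a called gap in the gas phase the order is the same in the conductor-like model of acetonitrile for 67, the other way round for none and too close to call for 7; this pair is one of those counted.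

Where a further pair of the class comes in, take the gap in the gas phase as the estimate of the gap in the conductor-like model of acetonitrile, usually to within 0.5 kcal/mol; the barriers themselves move no further in this class: 0.2 kcal/mol in the median against 0.2 kcal/mol; these numbers leave aside how near the continuum model comes to the truth.

This pair's own move of the gap, 0.4 kcal/mol, lies within the 0.5 kcal/mol of eight in ten; the trimethylsilyl member has the lower barrier in the gas phase and in the conductor-like model of acetonitrile alike: the order holds.

How often such an estimate holds was counted on some computed cases of the class; for further cases it may hold less often.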